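Question: for `C#C[CH:1](C[C:5](O)=[O:4])[OH:3]>>C#C[C:1](C[CH:5](O)[OH:4])=[O:3]`, how high is the barrier, how long are the two oxygen-hydrogen bonds at the saddle point, and where does the saddle point stand between reactant and product?

The forecaster could see the two drawn structures, the list of bonds that change, and the level and medium that were asked for. It could see no energy, no length and no bond order. The reactant `C#C[CH:1]([OH:3])C[C:5](=[O:4])O` carries a hydroxyl group and a hydrogen on C1, and one methylene group separates C1 from the carboxyl carbon C5. In the product `C#C[C:1](=[O:3])C[CH:5](O)[OH:4]` both hydrogens sit on the other side of the molecule. C1-H1 breaks and C5-H1 forms. O3-H3 breaks and O4-H3 forms. C1-O3 rises to a double bond, and C5-O4 drops to a single bond. The reacting atoms form a ring of six atoms at the transition state.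

The forecaster reasoned that H1 would have to bridge two carbons held apart by a single methylene group, and it expected poor overlap there. It argued that the carboxyl carbon should be a reluctant taker of a hydride, since its two oxygens were thought to mute it. The forecaster judged that the transfer of H3 between the oxygens would be the easier part, and that it could not rescue the shift between the carbons. From these reasons it expected a very high barrier. The forecaster assumed that the product would lie above the reactant, and it concluded that the transition state should therefore be late. For the lengths it expected O3-H3 to be much stretched and O4-H3 to be close to its final value.

Now the geometry of the saddle point. The calculation gives 1.59 Å for C5-H1 and 1.07 Å for O4-H3 and 1.47 Å for C1-H1 and 1.47 Å for O3-H3 at the transition state. For what follows, the bond orders are of Wiberg's kind, in the IAO basis and the charges are IAO charges, at B3LYP-D3(BJ)/def2-SVP on the data set's geometries. On the proton between the oxygens: O3-H3 has made 75% of its change in bond order at the transition state, and O4-H3 has made 74% of its change in bond order. On the hydrogen between the carbons: C1-H1 has made 52% of its change in bond order, and C5-H1 has made 38% of its change in bond order. Across the set, on average the four forming and breaking bonds stand at 60% of their change in bond order. The calculation also gives a charge of -0.02 e on H1 and a charge of 0.34 e on H3.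

Next the energies, and a word on how they are counted: barriers are counted from the reactant as the data set optimised it on its own; unless something else is named they are given in electronic energy, in the gas phase, at B3LYP-D3/TZVP. The energies are the RGD1 data set's own, at B3LYP-D3/TZVP; the set assigned the saddle point to this reaction with a trained classifier and reports no path followed from it at a DFT level; bond orders and charges are ours, at B3LYP-D3(BJ)/def2-SVP on the data set's geometries. For the forward direction the calculation gives a barrier of 70.4 kcal/mol in electronic energy at B3LYP-D3/TZVP in the gas phase (above the reactant as the data set optimised it on its own). Between the two sides it gives a reaction energy of 13.5 kcal/mol in electronic energy at B3LYP-D3/TZVP in the gas phase (between the molecules of the two sides, each as the data set optimised it on its own). For the way back it gives a reverse barrier of 56.9 kcal/mol in electronic energy at B3LYP-D3/TZVP in the gas phase (above the product as the data set optimised it on its own).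

The verdicts, item by item. On the barrier: the blind forecast of 62.0 kcal/mol for the barrier in electronic energy at B3LYP-D3/TZVP in the gas phase (above the reactant as the data set optimised it on its own) came out 8.4 kcal/mol too low. On the place of the saddle point: the blind forecast that the transition state would be late does not hold: the saddle point is central. On the forming oxygen-hydrogen bond: the blind forecast of 1.15 Å for O4-H3 at the transition state came out 0.08 Å too long, which counts as a hit. On the breaking one: the forecast of 1.28 Å for O3-H3 came out 0.19 Å too short.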